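`C/[N:2]=[CH:7]/[O:1][C:3](=O)c1cccc([N+](=O)[O-])c1>>C[N:2]([CH:7]=[O:1])[C:3](=O)c1cccc([N+](=O)[O-])c1`

`C/[N:2]=[CH:7]/[O:1][CH:3]=O>>C[N:2]([CH:7]=[O:1])[CH:3]=O`

The two reactions shown share their class: either one, taken from left to right as drawn, is a Mumm rearrangement.

The two reactions differ at a single place, the group on C3: the 3-nitrophenyl member carries a benzene ring there, bonded to C3 through one ring carbon and bearing a nitro group meta to that carbon, and the hydrogen member carries a hydrogen atom. On the left-hand side of each reaction, a methyl group stands on N2, N2 is double-bonded to C7, C7 bears a hydrogen atom and is single-bonded to O1, and O1 is joined to C3, the carbon of a carbonyl group. On the right-hand side, N2 bears three carbon atoms: that of the methyl group, C7 and C3. C7 is a formyl carbon with O1 as its carbonyl oxygen. The right-hand side has the N2-C3 bond, which the left-hand side lacks, and the O1-C3 bond is gone. C7-O1 rises to a double bond and C7-N2 drops to a single bond. These changes are the same in both members. The changed group is attached directly to C3, an atom whose bonds change, on both sides: C3 is bonded to O1 on the left-hand side and to N2 on the right-hand side. The nitro group of the 3-nitrophenyl member stands further off, separated from C3 by the ring.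

One definition serves both members: right-hand side less left-hand side, taken between the reactant and the product, each at its lowest located minimum; two reaction energies within 1.0 kcal/mol of each other are too close to call; otherwise the more negative one is named as the lower; the four reaction energies are electronic energies, computed at B3LYP-D3(BJ)/def2-SVP; the four numbers rest on the structures optimised in the gas phase.

For the reaction energy in the gas phase the calculation returns -18.1 kcal/mol for the 3-nitrophenyl member and -23.0 kcal/mol for the hydrogen member; the hydrogen member's reaction energy is the lower of the two, by 4.9 kcal/mol.

In a conductor-like polarizable continuum model of acetonitrile, -19.4 kcal/mol is computed as the reaction energy of the 3-nitrophenyl member, -24.8 kcal/mol as that of the hydrogen member, so that the hydrogen member lies 5.4 kcal/mol lower.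

The hydrogen member's reaction energy less the 3-nitrophenyl member's equals the energy of an exchange on paper, in which the hydrogen member's reaction runs forwards and the 3-nitrophenyl member's backwards.

Putting the conductor-like model of acetonitrile in place of the gas phase shifts the 3-nitrophenyl member's reaction energy by -1.3 kcal/mol and the hydrogen member's by -1.8 kcal/mol; the difference between the two changes by 0.5 kcal/mol, from -4.9 kcal/mol to -5.4 kcal/mol.

For 141 counted pairs from 117 reactions of the class, the median shift of a reaction energy is 0.9 kcal/mol in size, the median change of a difference 0.7 kcal/mol; eight in ten differences change by 1.1 kcal/mol or less; 100 pairs can be ranked in the gas phase, and in the conductor-like model of acetonitrile the ranking is unchanged in 96, reversed in none and lost, as too close, in 4; this pair is one of the pairs counted for the class.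

If a further pair from the class is to be judged, the difference in the gas phase is kept as the estimate in the conductor-like model of acetonitrile, with 1.1 kcal/mol either way covering eight cases out of ten; of the 100 ranked pairs the ranking survives in 96; single reaction energies are shifted more, but less than twice as much: 0.9 kcal/mol against 0.7 kcal/mol in the median; the 1.1 kcal/mol reflects how the differences scatter, not how accurate the continuum model is.

For this pair the rule is off by 0.5 kcal/mol, a miss within the 1.1 kcal/mol that covers eight pairs in ten; and the hydrogen member keeps the lower reaction energy from the gas phase to the conductor-like model of acetonitrile.

How often such an estimate holds was counted on some computed cases of the class; for further cases it may hold less often.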